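`CC(=O)/[C:1](=[CH:8]/[CH:2]=[CH2:4])[CH:3]=[CH2:6]>>CC(=O)[C:1]1=[CH:3][CH2:6][CH2:4][CH:2]=[CH:8]1`

`N#Cc1cccc(/[C:1](=[CH:8]/[CH:2]=[CH2:4])[CH:3]=[CH2:6])c1>>N#Cc1cccc([C:1]2=[CH:3][CH2:6][CH2:4][CH:2]=[CH:8]2)c1`

The two reactions shown share their class: either one, taken from left to right as drawn, is a 6 pi electrocyclic ring closure.

Single change: the acetyl member has an acetyl group on C1, and the 3-cyanophenyl member has a 3-cyanophenyl group there. In the acetyl member the carbonyl carbon makes the link to C1. In the 3-cyanophenyl member a carbon of the phenyl ring makes that link, and the cyano group stands meta to it, further off. Left-hand side of each: an open chain of six carbons with three double bonds. The chain runs C6, C3, C1, C8, C2, C4. Right-hand side of each: a six-membered carbon ring holding two double bonds. C4-C6 forms, joining the two chain ends and closing the ring. C2-C8 rises to a double bond, and C1-C3 rises to a double bond. C4-C2, C8-C1 and C3-C6 each drop to a single bond. The changed group sits on C1 on both sides of the arrow, directly on an atom whose bonds change: C8-C1 and C1-C3 both end there. On the left-hand side C1 stands two bonds from C6, through C3, and three bonds from C4, through C8 and C2. On the right-hand side C1 is a ring carbon with C3 and C8 as its ring neighbours.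

A difference of 1.0 kcal/mol or less is too close to call; above that, the lower reaction energy is the more negative or less positive one; the four reaction energies are electronic energies, computed for the gas phase; for both members the reaction energy is taken between the reactant and the product, each at its lowest located minimum, right-hand side less left-hand side; the four numbers rest on the structures optimised at B3LYP-D3(BJ)/def2-SVP.

For the reaction energy at M06-2X/def2-TZVP the calculation returns -23.4 kcal/mol for the acetyl member and -19.4 kcal/mol for the 3-cyanophenyl member; the difference comes to 4.0 kcal/mol, and the lower value belongs to the acetyl member.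

The acetyl member has a reaction energy of -24.9 kcal/mol at ωB97M-V/def2-TZVP, the 3-cyanophenyl member one of -21.0 kcal/mol; the acetyl member's reaction energy is the lower of the two, by 3.9 kcal/mol.

On paper, the 3-cyanophenyl member's reaction forwards and the acetyl member's backwards add up to an exchange, whose energy is the 3-cyanophenyl member's reaction energy less the acetyl member's.

As the level changes, the acetyl member's reaction energy shifts by -1.5 kcal/mol, the 3-cyanophenyl member's by -1.6 kcal/mol; that takes the difference from +4.0 kcal/mol to +3.9 kcal/mol: a change of 0.1 kcal/mol.

In this class, where 108 pairs of 88 reactions are counted, a reaction energy shifts by 1.6 kcal/mol in the median, a difference by 0.3 kcal/mol (sizes only); eight in ten differences change by 0.5 kcal/mol at most; a lower member is named at M06-2X/def2-TZVP in 57 pairs; at ωB97M-V/def2-TZVP that member stays lower in 46, gives way in none, and the call is too close in 11; this pair is part of that count.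

Given a further pair from this class, the difference at ωB97M-V/def2-TZVP can be put equal to the one at M06-2X/def2-TZVP, a rule that is off by 0.5 kcal/mol or less eight times out of ten; in 46 of the 57 ranked pairs the lower member stays the same; single reaction energies are shifted at least twice as much, 1.6 kcal/mol against 0.3 kcal/mol in the median; what is measured is the change of level, not the error of either level.

The rule, applied to this pair, misses by 0.1 kcal/mol, within the 0.5 kcal/mol allowed; at M06-2X/def2-TZVP as at ωB97M-V/def2-TZVP, the lower reaction energy belongs to the acetyl member.

How often such an estimate holds was counted on some computed cases of the class; for further cases it may hold less often.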